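How high is the barrier when one aromatic ring has to swing past another, and how do the barriers of a set of such molecules rank? You start from the drawings, and you read each one outward from its moving bond.

The energies and structures are those of OrbMol v2 (a neural network potential).

Look first at molecule A, `O([c:8]1[c:2](-[n:3]2[c:4](nc[cH:5]2)[CH3:1])[cH:6]cc(c1)Oc1ccc(cc1C#N)S(=O)(Nc1ncc(F)cc1)=O)C`. The bond N3-C2 joins a benzene ring to an imidazole ring. An ether oxygen on that benzene ring leads to a further benzene ring, which carries a nitrile group and a sulfonamide ending in a fluoropyridine. Next to the axis of molecule A, C8 bears a methoxy group, C6 bears a hydrogen, C4 bears a methyl group and C5 bears a hydrogen. Going through the plane brings C4 of molecule A past C6 and C5 past C8.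

Now take molecule B, `c1(c(cccc1)NC(CS[c:14]1[n:10](-[c:11]2[c:9](ccc[cH:15]2)OC)[c:12](nn1)[CH3:13])=O)Cl`. Here N10-C11 joins a benzene ring to a triazole ring, and from the triazole a thioether chain runs to an amide and a chlorobenzene ring. Around N10-C11 of molecule B, C9 bears a methoxy group, C15 bears a hydrogen, C12 bears a methyl group and C14 bears a sulfur substituent. In the flat form of molecule B C12 lines up with C15, and C14 with C9.

Last comes molecule C, `[cH:24]1[c:17]([c:19](ccc1NC(=O)Nc1cc(F)c(F)cc1)[O:21]C)-[c:18]1[n:23](nc[c:22]1Cl)[CH3:20]`. The bond C17-C18 joins a benzene ring to a pyrazole ring, and the benzene ring carries a urea leading to a difluorobenzene ring. Of the four atoms beside the axis of molecule C, C24 bears a hydrogen, C19 bears a methoxy group, N23 bears a methyl group and C22 bears a chlorine. Going through the plane brings C19 of molecule C past N23 and C24 past C22.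

In each the step is the passage of two linked aromatic rings through one plane.

What do the rings do on the way up? The angle between the two ring planes of molecule A moves from about 75° through 1° at the top of the barrier to about 70°. The twist about N10-C11 of molecule B reads 3° at the top of the barrier, against about 80° in the starting form and about 75° in the final form. The twist of one ring against the other of molecule C reads 0° at the top of the barrier, against about 60° in the starting form and about 60° in the final form.

Which atoms meet at the top? Where C4 of molecule A passes C6, H1···H6 closes to 1.99 Å at the top of the barrier. At the top of the barrier, where C12 of molecule B meets C15, H13···H15 is down to 1.91 Å. On the edge where C19 of molecule C faces N23, the closest contact at the top of the barrier is O21···H20 at 2.32 Å.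

The potential imitates ωB97M-V in def2-TZVPD.

Now you can turn to the energies.

Values are gas-phase electronic energy, counted from the first minimum.

You read off a climb of 10.0 kcal/mol to the saddle point for molecule A and a 15.2 kcal/mol barrier for molecule C. Beside them stands a 23.1 kcal/mol barrier for molecule B.

A single starting conformer stands behind each barrier.

What about the far side of each step? The end of molecule A lies at 0.2 kcal/mol against the start, which counts as level. The end of molecule C lies at 0.1 kcal/mol against the start, which counts as level. The step of molecule B ends 1.9 kcal/mol above its start.

From the lowest barrier to the highest the order is molecule A, molecule C, molecule B.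

Look back now at the sulfonamide of molecule A, the thioether chain of molecule B and the urea of molecule C.

These molecules differ in more than the groups next to the axis.

Finally, think of the path each pair of rings took.

Each molecule has one computed saddle point here, and others may exist.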